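What do we really mean when we quote "the barrier" of this step, and how high is it?

Start with the structures as drawn, before any energy: `c1coc(/[CH:5]=[CH:8]/[CH:4]=[CH2:6])c1.CCC[CH:1]=[O:9]>>CCC[C@@H:1]1[C@@H:5](c2ccco2)[CH:8]=[CH:4][CH2:6][O:9]1`. On the left, C5 carries a furan ring, and C8 and C4 lie between it and C6, a bare methylene end. The other molecule is butanal: C1 bears the propyl chain and a hydrogen, and it is double-bonded to O9. C5-C1 and C6-O9 form, so a ring of six atoms closes. C8-C4 rises to a double bond, while C5-C8, C4-C6 and C1-O9 each drop to a single bond. In the product the furan ring stays on C5 and the propyl chain stays on C1.

The step drawn here, read from left to right, is a hetero-Diels-Alder reaction of a diene with a heterodienophile.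

With that much drawn, a forecaster can reason before any calculation. The forecaster reasoned that an unactivated carbonyl would make butanal a poor partner. It expected the furan ring to raise the reactivity of the diene and to make C5 the nucleophilic end, matched to the electrophilic carbon C1, but it probably mistook the polarity, as the electron-rich furan ring should make the far carbon C6 the nucleophilic end. It also expected the furan ring at C5 and the propyl chain at C1 to hinder the forming bond. The forecaster concluded that the poor partner and the hindrance would weigh on the barrier. For the whole step the forecaster reasoned that swapping two pi bonds for two sigma bonds would release energy. It expected less release than in an all-carbon case, because the carbonyl pi bond would be strong to give up and the conjugation between diene and furan ring would be lost.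

Now to the word itself, whose terms come first: unless something else is named, barriers are counted from the separated molecules and given in electronic energy, in the gas phase, at ωB97M-V/def2-TZVP//B3LYP-D3(BJ)/def2-SVP. On those terms the calculation arrives at a barrier that comes to 28.5 kcal/mol above the separated molecules, in electronic energy at ωB97M-V/def2-TZVP//B3LYP-D3(BJ)/def2-SVP in the gas phase. On the height of this climb, the blind forecast of 31.0 kcal/mol for the barrier in electronic energy above the separated molecules at ωB97M-V/def2-TZVP//B3LYP-D3(BJ)/def2-SVP in the gas phase turned out 2.5 kcal/mol too high.

The same saddle point carries other numbers as soon as the level changes. Keeping the structures of the saddle point and of the minima on both sides as B3LYP-D3(BJ)/def2-SVP gave them, the barrier in electronic energy above the separated molecules in the gas phase is 23.6 kcal/mol at B3LYP-D3(BJ)/def2-SVP, 33.3 kcal/mol at B3LYP/6-31G(d), 24.6 kcal/mol at PBE0-D3(BJ)/def2-TZVP, 30.1 kcal/mol at ωB97X-D/def2-TZVP and 28.5 kcal/mol at ωB97M-V/def2-TZVP. Each of these can also be read against the level that supplied the geometry. In the first comparison, in electronic energy in the gas phase, the change from B3LYP-D3(BJ)/def2-SVP to B3LYP/6-31G(d)//B3LYP-D3(BJ)/def2-SVP raises the barrier, counted from the separated molecules, by 9.7 kcal/mol. In the second, in electronic energy in the gas phase, the change from B3LYP-D3(BJ)/def2-SVP to PBE0-D3(BJ)/def2-TZVP//B3LYP-D3(BJ)/def2-SVP moves the barrier, counted from the separated molecules, by 1.0 kcal/mol: the two values count as about the same. In the third, in electronic energy in the gas phase, the change from B3LYP-D3(BJ)/def2-SVP to ωB97X-D/def2-TZVP//B3LYP-D3(BJ)/def2-SVP raises the barrier, counted from the separated molecules, by 6.5 kcal/mol.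

That leaves the place where the step leads. The step ends with a reaction energy of -22.6 kcal/mol between the separate, relaxed molecules of the two sides, in electronic energy at ωB97M-V/def2-TZVP//B3LYP-D3(BJ)/def2-SVP in the gas phase. As for the energy of the whole step, the blind forecast of -17.0 kcal/mol for the reaction energy in electronic energy between the separate, relaxed molecules of the two sides at ωB97M-V/def2-TZVP//B3LYP-D3(BJ)/def2-SVP in the gas phase turned out 5.6 kcal/mol too high. The path itself shows a reaction energy of -17.8 kcal/mol between the minima at the two ends of the path, in electronic energy at ωB97M-V/def2-TZVP//B3LYP-D3(BJ)/def2-SVP in the gas phase. Its two ends also show a reaction energy of -12.3 kcal/mol between the minima at the two ends of the path, in electronic energy at B3LYP-D3(BJ)/def2-SVP in the gas phase. The transition state computed for this step is the exo one; the endo one lies lower in energy.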